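The forecaster could see the drawn structures and the bonds that change, and no number of the calculation. The reaction as drawn is `[C@H]1([N:1]([C@@H](c2ccccc2)[C@H](C(=O)OCC)/C(=N/OCc2ccccc2)C1)CCC[CH2:7][Br:5])c1ccccc1>>c1ccc(cc1)[C@@H]1[N+:1]2([C@H](C/C([C@H]1C(OCC)=O)=N\OCc1ccccc1)c1ccccc1)[CH2:7]CCC2.[Br-:5]`.

As drawn, the step is a cyclisation in which an amine expels bromide from its own chain. The reactant is a six-membered nitrogen ring that carries a four-carbon chain with bromine on its terminal carbon. N1-C7 forms and C7-Br5 breaks. The product carries a new five-membered ring and a formal positive charge on N1, beside a bromide ion.

How high should the barrier be? The forecaster reasoned that the main cost would be charge separation in the gas phase. It thought a neutral amine and a neutral alkyl bromide must become a cation and an anion. It expected only the attraction inside the developing ion pair to offset this. Bromide should be a good leaving group, and the primary carbon should help too. Against this, the forecaster expected N1 to pay for becoming four-coordinate between two phenyl-bearing ring carbons. It also reasoned that the tether could not quite reach a collinear arrangement of N1, C7 and Br5.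

What should the two bonds look like at the saddle point? The forecaster expected C7-Br5 to be strongly stretched. It pictured bromide carrying much of the negative charge. N1-C7 should be fairly close to its final length but clearly unfinished. The forecaster argued that the surroundings of N1 would keep this bond a little long.

Now the height of the step. OrbMol v2 (a neural network potential) supplied both geometries and energies. Throughout, energies are gas-phase free energy (1 atm, 298 K, low modes treated after Grimme), counted from the path's first minimum. The computation shows a barrier of 30.4 kcal/mol. The blind guess of 26.0 kcal/mol for the barrier turned out 4.4 kcal/mol too low. The closure also carries a 10.2 kcal/mol reaction energy between the path's two minima, the products staying together as an ion pair. The barrier rests on one initial conformer.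

What of the bond that breaks? GFN2-xTB yielded the bond orders, of Wiberg's kind. The saddle point shows a C7-Br5 bond order of 0.51 at the saddle. The reactant has a C7-Br5 distance of 1.95 Å at the reactant end, and the optimised saddle point shows a C7-Br5 distance of 2.54 Å at the transition state. The guess of 2.60 Å for C7-Br5 turned out 0.06 Å too long.

That leaves the bond that forms. The product has N1-C7 at 1.51 Å at the product end of the path. The saddle point has an N1-C7 bond order of 0.37 in the transition structure, and its geometry gives N1-C7 measuring 1.98 Å at the transition state. The forecast of 2.08 Å for N1-C7 was 0.10 Å too long. The potential mimics ωB97M-V in def2-TZVPD. The reaction energy is uphill only because nothing solvates the ions in the gas phase: in a polar solvent such a ring closure runs downhill, to the ammonium salt.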